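`C=C/[CH:4]=[N+:2](/C)[CH2-:6].COC[N:5]=[CH2:9]`

What does changing one group on C4 do to this ring closure, at its barrier and at its transition state? Here is the vinyl member: `C=C/[CH:4]=[N+:2](/C)[CH2-:6].COC[N:5]=[CH2:9]>>C=C[C@H:4]1[N:2](C)[CH2:6][CH2:9][N:5]1COC`. You have the dipole `C=C/[CH:4]=[N+:2](\[CH2-:6])C` and the imine `[CH2:9]=[N:5]COC`. Two bonds form, C4-N5 and C6-C9, and the product `C=C[C@H]1N(C)CCN1COC` holds a ring of five atoms. Now the cyano member: `C/[N+:2]([CH2-:6])=[CH:4]/C#N.COC[N:5]=[CH2:9]>>COC[N:5]1[C@H:4](C#N)[N:2](C)[CH2:6][CH2:9]1`. The dipole is `[CH2-:6]/[N+:2](C)=[CH:4]\C#N`, the imine is unchanged, and the vinyl group on C4 has given way to a cyano group. Where does that group sit? On C4 itself, an atom that gains a bond. You now have two questions in front of you: what happens to the barrier, and which of the two new bonds feels the change?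

A word on the energies: energies are given in electronic energy at ωB97M-V/def2-TZVP//B3LYP-D3(BJ)/def2-SVP in the gas phase and a barrier is counted from the separated molecules, unless something else is named. What about the barrier? In the calculation, from the vinyl member to the cyano member the barrier in electronic energy above the separated molecules at ωB97M-V/def2-TZVP//B3LYP-D3(BJ)/def2-SVP in the gas phase goes up by 5.5 kcal/mol, from -2.2 kcal/mol to 3.3 kcal/mol.

Now look at each member's transition state. Bond orders are Wiberg bond orders in the IAO basis, at B3LYP-D3(BJ)/def2-SVP. You start at C4, where the group sits. How long is C4-N5 in each member? On the computed geometries, C4-N5 at the transition state of the vinyl member, 2.51 Å, is longer than that bond at the transition state of the cyano member, 2.35 Å. And how far has that bond come? The share of its change in bond order that C4-N5 has made at the transition state of the cyano member, 25%, is larger than that at the transition state of the vinyl member, 18%. Then turn to the other end of the dipole, where C6 meets C9 of the imine. What about the length of C6-C9? In the optimised structures, C6-C9 at the transition state of the cyano member, 2.13 Å, is longer than that bond at the transition state of the vinyl member, 2.09 Å. How far has C6-C9 come? The share of its change in bond order that C6-C9 has made at the transition state of the vinyl member, 42%, and that at the transition state of the cyano member, 43%, are about the same. Inside the vinyl member, which of the two bonds has come further? At the transition state of the vinyl member, C4-N5 is less advanced than C6-C9. And where on the path do these transition states stand? The transition state is early in both members. Where does the step end, once the ring is closed? The reaction energy in electronic energy between the separate, relaxed molecules of the two sides at ωB97M-V/def2-TZVP//B3LYP-D3(BJ)/def2-SVP in the gas phase for the cyano member, -55.8 kcal/mol, is higher than that for the vinyl member, -63.2 kcal/mol. Does the length of C4-N5 at the transition state go along with the barrier in this pair?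

In this pair the lower barrier in electronic energy above the separated molecules at ωB97M-V/def2-TZVP//B3LYP-D3(BJ)/def2-SVP in the gas phase goes with the longer C4-N5 distance at the transition state.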